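The bonds I have to account for stand in `CC(=O)[C:3]#[N+:1][S-:7].C[C:5](c1ncco1)=[O:6]>>CC(=O)[C:3]1=[N:1][S:7][O:6][C@@:5]1(C)c1ncco1`. Two bonds form, C3-C5 and S7-O6, and none breaks. C5-O6 drops to a single bond. C3-N1 is drawn triple on the left and double on the right.

Now I read the partners. One is a chain: C3 carries an acetyl group, N1 a formal plus charge, S7 a formal minus charge. The other is a ketone: C5 carries a methyl group and a five-membered ring with nitrogen and oxygen in it, and O6 is its carbonyl oxygen. C3-C5 closes one side and S7-O6 closes the other, so the product has a five-membered ring of C3, N1, S7, O6 and C5. As drawn, from left to right, this step is a 1,3-dipolar cycloaddition of a nitrile sulfide to a carbonyl group. This way round is one of two ways in which these two partners could add; calculation alone does not settle which way such partners take in an experiment.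

I need the structures behind the energies. The saddle point and the minima on both sides were optimised at B3LYP-D3(BJ)/def2-SVP in the gas phase. Every other level here is a single point on those geometries. Three things stay open. What does each change of level do to the barrier? How high is the barrier at each level? What is the reaction energy at each level?

I pin down the convention. The setting, unless another is named: electronic energy, B3LYP-D3(BJ)/def2-SVP, the gas phase, with a barrier measured from the separated molecules.

I start with the shifts. In electronic energy in the gas phase, the change from B3LYP-D3(BJ)/def2-SVP to PBE0-D3(BJ)/def2-TZVP//B3LYP-D3(BJ)/def2-SVP raises the barrier, counted from the separated molecules, by 1.1 kcal/mol. I note that and take the next level. In electronic energy in the gas phase, the change from B3LYP-D3(BJ)/def2-SVP to ωB97X-D/def2-SVP//B3LYP-D3(BJ)/def2-SVP raises the barrier, counted from the separated molecules, by 3.5 kcal/mol.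

Now the barriers themselves, in the same order of levels. Keeping the structures of the saddle point and of the minima on both sides as B3LYP-D3(BJ)/def2-SVP gave them, the barrier in electronic energy above the separated molecules in the gas phase is 15.7 kcal/mol at B3LYP-D3(BJ)/def2-SVP, 16.8 kcal/mol at PBE0-D3(BJ)/def2-TZVP and 19.2 kcal/mol at ωB97X-D/def2-SVP.

One question is left: the reaction energy, level by level. I write down a reaction energy of -16.9 kcal/mol between the separate, relaxed molecules of the two sides, in electronic energy at B3LYP-D3(BJ)/def2-SVP in the gas phase. Next I write down a reaction energy of -25.4 kcal/mol between the separate, relaxed molecules of the two sides, in electronic energy at PBE0-D3(BJ)/def2-TZVP//B3LYP-D3(BJ)/def2-SVP in the gas phase. Then comes a reaction energy of -21.9 kcal/mol between the separate, relaxed molecules of the two sides, in electronic energy at ωB97X-D/def2-SVP//B3LYP-D3(BJ)/def2-SVP in the gas phase.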